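What does the step `C[C:7](=[CH2:6])[CH2:3][S@@:5](C)=[N:4]C(=O)c1ccc(Br)cc1>>C[C:7]([CH2:6][N:4](C(=O)c1ccc(Br)cc1)[S:5]C)=[CH2:3]` do, bond by bond, and how high is its barrier?

Sulfur S5 bears a methyl group, the allylic carbon C3 and a double bond to N4. N4 carries a para-bromobenzoyl group through its carbonyl carbon. C3 is joined to C7, which bears a methyl group and a double bond to the terminal methylene carbon C6. Read from C6, the atoms C7, C3, S5 and N4 lie in one chain, and its two ends are the atoms that join. Comparing the two sides, C6-N4 forms and C3-S5 breaks. C6-C7 and S5-N4 each drop to a single bond, and C7-C3 rises to a double bond.

As drawn, from left to right, this step is a [2,3] rearrangement of an allyl sulfilimine to an N-allyl sulfenamide.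

From these structures the forecaster expected a single transition state and no intermediate. It reasoned that breaking and forming would stay coupled in one motion. The forecaster reasoned that the aroyl group would spread the negative charge on N4 and leave a soft nucleophile, so that C6-N4 should lag. It expected the methyl group on C7 to stabilise positive character on the allyl fragment. The forecaster argued that C3-S5 would therefore change before C6-N4. The forecaster judged that turning a charge-separated reactant into a neutral sulfenamide would release energy, and that the transition state should be central. It expected a facile step at mild temperature, with a barrier to match.

By bond order is meant the Wiberg bond order in the IAO basis. Energies are given in electronic energy at B3LYP-D3(BJ)/def2-SVP in the gas phase and a barrier is counted from the minimum at the reactant end of the path, unless something else is named.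

The bonds to follow are C6-N4 and C3-S5. Once 3% of the stretch of the path in which the bonds change lies behind, the electronic energy at B3LYP-D3(BJ)/def2-SVP in the gas phase has come to 9.9 kcal/mol above the minimum at the reactant end of the path; C6-N4 measures 2.92 Å (bond order 0.02), C3-S5 measures 1.96 Å (0.77).

Where does the transition state lie? The transition state is reached at 49% of the stretch of the path in which the bonds change. On the matter of its position, the blind forecast that the transition state would be central holds: judged by how far the bond changes have come at the transition state, 41% on average (under 40% early, over 60% late), the transition state is central; the per cent of the stretch says where it lies on the way, which is another measure.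

How high is the barrier? The calculation gives a 28.6 kcal/mol barrier above the minimum at the reactant end of the path, in electronic energy at ωB97M-V/def2-TZVP//B3LYP-D3(BJ)/def2-SVP in the gas phase. Beside it stands a 17.4 kcal/mol barrier above the minimum at the reactant end of the path, in electronic energy at B3LYP-D3(BJ)/def2-SVP in the gas phase. The blind forecast of 22.0 kcal/mol for the barrier in electronic energy above the minimum at the reactant end of the path at B3LYP-D3(BJ)/def2-SVP in the gas phase proved 4.6 kcal/mol too high.

Do C3-S5 and C6-N4 change together or one after the other? The blind forecast that C3-S5 would change before C6-N4 along the path holds: along the path C6-N4 lags behind C3-S5. In numbers, C3-S5 has made half of its change by 43% of the stretch of the path in which the bonds change; C6-N4 has made half of its change by 69% of that stretch. At the transition state, C3-S5 is further along than C6-N4. The blind forecast that the path would run in one stage holds: the path has a single stage.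

Back to C6-N4 and C3-S5. Once 96% of the stretch of the path in which the bonds change lies behind, the electronic energy at B3LYP-D3(BJ)/def2-SVP in the gas phase has come to 2.3 kcal/mol below the minimum at the reactant end of the path; C6-N4 measures 1.58 Å (bond order 0.88), C3-S5 measures 2.85 Å (0.04). The path goes on beyond the point at 96% of that stretch: the energy there is still 15.8 kcal/mol above the minimum at the product end of the path. The step closes with a reaction energy of -18.1 kcal/mol between the minima at the two ends of the path, in electronic energy at B3LYP-D3(BJ)/def2-SVP in the gas phase. Oxidised sulfur needs a larger basis than def2-SVP. With the geometries unchanged, a better level, ωB97M-V/def2-TZVP, gives this step a reaction energy of -12.2 kcal/mol.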